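Let us read the drawing before anything else. The reactant `C=[C:2]1[C-:3](O)[C@@H:4](C)[N@@H+:9]1N` is a ring of four atoms: C2, C3, C4 and N9. C2 carries a methylene group outside the ring. C3 carries a hydroxyl group and a formal negative charge. C4 carries a methyl group and one hydrogen. N9 carries a hydrogen, an amino group and a formal positive charge, and it is bonded to both C2 and C4. So the two formal charges sit across the ring, each with C4 as a neighbour.

Now the product, `C=[C:2](/[C:3](O)=[CH:4]\C)[NH:9]N`. The ring is gone and both formal charges are gone. The bond N9-C4 breaks, and N9 stays on C2 as part of a hydrazine group. The bond C3-C4 rises to a double bond, with the hydroxyl group at one end and the methyl group at the other. We end with an open chain that holds two carbon-carbon double bonds joined through C2 and C3. At the saddle point the reacting atoms form a ring of four atoms.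

What does it cost to open this ring, and what comes back when the charges vanish? And how does the answer move when we keep the geometries and change the functional and the basis set? We fix our convention before any value goes on the board: unless something else is named, an energy here is an electronic energy at B3LYP-D3(BJ)/def2-SVP in the gas phase, and a barrier is counted from the minimum at the reactant end of the path.

For the climb at the geometry's own level, the calculation gives a barrier of 11.6 kcal/mol in electronic energy above the minimum at the reactant end of the path at B3LYP-D3(BJ)/def2-SVP in the gas phase. Across the whole step it gives a reaction energy of -62.1 kcal/mol in electronic energy between the minima at the two ends of the path at B3LYP-D3(BJ)/def2-SVP in the gas phase.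

We now turn to the other functionals, one after another. For the climb the calculation gives a barrier of 15.0 kcal/mol in electronic energy above the minimum at the reactant end of the path at M06-2X/def2-TZVP//B3LYP-D3(BJ)/def2-SVP in the gas phase. Against our starting value, going from B3LYP-D3(BJ)/def2-SVP to M06-2X/def2-TZVP//B3LYP-D3(BJ)/def2-SVP, in electronic energy in the gas phase, raises the barrier, counted from the minimum at the reactant end of the path, by 3.4 kcal/mol. Across the step it gives a reaction energy of -60.5 kcal/mol in electronic energy between the minima at the two ends of the path at M06-2X/def2-TZVP//B3LYP-D3(BJ)/def2-SVP in the gas phase.

Then the remaining functional, where the calculation gives a barrier of 14.9 kcal/mol in electronic energy above the minimum at the reactant end of the path at ωB97M-V/def2-TZVP//B3LYP-D3(BJ)/def2-SVP in the gas phase. Here going from B3LYP-D3(BJ)/def2-SVP to ωB97M-V/def2-TZVP//B3LYP-D3(BJ)/def2-SVP, in electronic energy in the gas phase, raises the barrier, counted from the minimum at the reactant end of the path, by 3.3 kcal/mol. Across the step the calculation gives a reaction energy of -59.6 kcal/mol in electronic energy between the minima at the two ends of the path at ωB97M-V/def2-TZVP//B3LYP-D3(BJ)/def2-SVP in the gas phase.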